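Take the bonds that have to be made and broken in `N#C[CH2:8][N+:1]#[C-:3]>>N#C[CH2:8][C:3]#[N:1]`: C8-C3 forms and C8-N1 breaks. As drawn, from left to right, this step is a rearrangement of an isocyanide to a nitrile.

Look at the reactant with me. What is it? You have an open chain of five heavy atoms, and its central atom is C8, a methylene carbon. What sits at C8? Four neighbours: two hydrogens, the carbon of a cyano group, and N1. Now go along the chain to its right-hand end. N1 carries a formal positive charge, with a single bond to C8 and a triple bond to C3. And C3? It carries a formal negative charge and stands at the very end of the chain, with N1 as its one neighbour. Neither side of the arrow holds a ring.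

What about the cyano group on the left? Its carbon and its nitrogen carry no labels, and none of its bonds stands among the bonds that change. Does a hydrogen move? No: C8 bears two hydrogens on both sides of the arrow. The triple bond between N1 and C3 is drawn on both sides as well.

So what is new in the product? The new bond C8-C3 joins C8 to the carbon of that triple bond, and N1 is now the terminal atom, with C3 as its one neighbour. C8 now bears two cyano groups, and the two formal charges are gone.

Counted from the reactant at its lowest located minimum: electronic energies, gas phase, geometries from B3LYP-D3(BJ)/def2-SVP throughout. The barrier of this step: 43.0 kcal/mol at B3LYP-D3(BJ)/def2-SVP; 39.5 kcal/mol at B3LYP-D3(BJ)/def2-TZVP; the move, -3.5 kcal/mol. That move has a median of -2.8 kcal/mol in its class (192 steps computed alike) and runs from -3.4 kcal/mol to -2.5 kcal/mol in eight of ten: this step lies under the lower end of that span. The barrier at B3LYP-D3(BJ)/def2-SVP with the class's median added came within 0.6 kcal/mol of the barrier at B3LYP-D3(BJ)/def2-TZVP in eight of ten or more of these steps: allow for as much on a next step of the class. For this step the sum did not come within the allowance: 40.2 kcal/mol, 0.7 kcal/mol from its barrier at B3LYP-D3(BJ)/def2-TZVP.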